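The first look at `C[Se@:9]([CH2:2][C:3](c1ccccc1Cl)=[CH2:1])=[O:5]>>C[Se:9][O:5][CH2:1][C:3](c1ccccc1Cl)=[CH2:2]` goes to the oxygen on selenium and to the far end of the allyl unit. The step drawn here, read from left to right, is a [2,3]-sigmatropic rearrangement of an allylic sulfoxide or selenoxide (the Mislow-Evans type). Se9 carries the methyl group, O5 and C2. C2 is joined to C3, and C3 carries the chlorophenyl ring and the double bond to C1. In the product, O5 is bonded to both Se9 and C1, and the double bond joins C3 and C2. Selenium ends with two single bonds, one to the methyl group and one to O5. Reading the two drawings against each other, C1-O5 forms and C2-Se9 breaks. C1-C3 drops to a single bond, C3-C2 rises to a double bond, and Se9-O5 drops to a single bond. C1, C3, C2, Se9 and O5 are the reacting atoms, and at the transition state they form a ring of five atoms.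

The forecaster reasoned that the long and polar selenium-oxygen bond made the oxygen a good nucleophilic end. It reasoned that selenium would give up its carbon readily because the bond to C2 was weak. The forecaster judged that the methyl group and the chlorophenyl ring would matter little for the height. The forecaster argued that the exchange of bonds would release energy because a much stronger carbon-oxygen bond would be gained. The forecaster concluded that the barrier would be low because the step would be exothermic and the bonds involved were weak and polar. It reasoned that the transition state should come early for the same reasons. The forecaster expected the bond between C2 and selenium to be only modestly stretched at that point. It expected the bond between O5 and C1 to be still long. It inferred one distance for each of the two bonds from this picture.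

The calculation now takes over, and energies come next. For these, unless something else is named, barriers are counted from the reactant at its lowest located minimum and given in electronic energy, in the gas phase, at ωB97M-V/def2-TZVP//B3LYP-D3(BJ)/def2-SVP. Across the whole step there is a -14.1 kcal/mol reaction energy in electronic energy between the reactant and the product, each at its lowest located minimum at ωB97M-V/def2-TZVP//B3LYP-D3(BJ)/def2-SVP in the gas phase. The transition state itself is a saddle point with a single imaginary frequency of 294i cm-1. How high is the climb to it? The calculation gives a barrier of 18.5 kcal/mol in electronic energy above the reactant at its lowest located minimum at ωB97M-V/def2-TZVP//B3LYP-D3(BJ)/def2-SVP in the gas phase. The blind forecast of 11.0 kcal/mol for the barrier in electronic energy above the reactant at its lowest located minimum at ωB97M-V/def2-TZVP//B3LYP-D3(BJ)/def2-SVP in the gas phase lies 7.5 kcal/mol under the calculated value.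

How far apart are the reacting atoms at this point? On the oxygen side of the ring, the optimised structure has C1-O5 measuring 2.07 Å at the transition state, on the way to C1-O5 measuring 1.42 Å at the product end of the path. The blind forecast of 2.10 Å for C1-O5 at the transition state is 0.03 Å longer than the calculated value and counts as a hit. On the selenium side, the path starts from C2-Se9 measuring 2.01 Å at the reactant end of the path and arrives at C2-Se9 measuring 2.46 Å at the transition state. The forecast of 2.35 Å for C2-Se9 is 0.11 Å shorter than the calculated value and counts as a hit. As for the atoms in motion at the saddle point, of the stretching of the two forming and breaking bonds in the imaginary mode, C1-O5 makes up 74%, and of the stretching of the two forming and breaking bonds in the imaginary mode, C2-Se9 makes up 26%.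

The electronic picture comes next, and the charges are IAO charges and the bond orders are of Wiberg's kind, in the IAO basis, at B3LYP-D3(BJ)/def2-SVP. O5 goes from a charge of -0.88 e on O5 at the reactant end of the path to a charge of -0.71 e on O5 at the transition state. Selenium goes from a charge of 1.11 e on Se9 at the reactant end of the path to a charge of 0.78 e on Se9 at the transition state. On the allyl side, the path takes the far end from a charge of -0.29 e on C1 at the reactant end of the path to a charge of -0.17 e on C1 at the transition state. The carbon that carries selenium goes from a charge of -0.40 e on C2 at the reactant end of the path to a charge of -0.30 e on C2 at the transition state.

How far has each bond changed at the saddle point? Within the allyl unit the calculation has a bond order of 1.36 for C3-C2 and a bond order of 1.46 for C1-C3. The link between selenium and oxygen comes to a bond order of 1.16 for Se9-O5. The two bonds drawn as forming and breaking carry a bond order of 0.36 for C1-O5 and a bond order of 0.45 for C2-Se9. C1-O5 has covered 36% of the way to its product bond order, and C2-Se9 has covered 46% of the way to its product bond order. On average the two forming and breaking bonds stand at 41% of their change in bond order, and the calculation adds a synchronicity of 0.88 at the transition state. The blind forecast that the transition state would be early does not hold: the transition state is central.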